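A: One group separates the two substrates: where the hydrogen member has a hydrogen on its pyridine ring, the oxazol-2-yl member has an oxazol-2-yl ring. Drawn with labels, the oxazol-2-yl member reacts as `C/[N:5]=[CH:7]/[O:8][c:9]1ccc(-c2ncco2)cn1>>C[N:5]([CH:7]=[O:8])[c:9]1ccc(-c2ncco2)cn1`, and the hydrogen member starts from `C/[N:5]=[CH:7]/[O:8][c:9]1ccccn1`.

B: What do the drawings say must change, and where does the group stand relative to those atoms?

A: The pyridine ring leaves O8 and ends on N5: C9-N5 forms and C9-O8 breaks. In the reactants C7 is doubly bonded to N5 and singly bonded to O8. In the products C7-N5 drops to a single bond and O8-C7 rises to a double bond. The group stands on the ring carbon opposite C9. That carbon gains no bond and loses none, and it is bonded to none of C9, N5 and O8.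

B: What does a group in that position do to the barrier? And does anything change at C9 itself?

A: Take the barrier. For the energies, unless the sentence names something else, read every energy as electronic energy at ωB97M-V/def2-TZVP on geometries from B3LYP-D3(BJ)/def2-SVP in the gas phase and every barrier as measured from the reactant at its lowest located minimum. From the hydrogen member to the oxazol-2-yl member the barrier in electronic energy above the reactant at its lowest located minimum at ωB97M-V/def2-TZVP//B3LYP-D3(BJ)/def2-SVP in the gas phase goes down by 1.8 kcal/mol, from 39.7 kcal/mol to 37.9 kcal/mol.

B: On to the transition states. The group is on the ring that carries C9, and the new bond is the one to ask about: how far has C9-N5 come? Then how far has C9-O8 gone? What charge sits on C9, O8 and N5?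

A: By bond order is meant the Wiberg bond order in the IAO basis, by charge the IAO charge, at B3LYP-D3(BJ)/def2-SVP. Start with the parent: at the transition state of the hydrogen member, C9-O8 and C9-N5 are about equally far along. Setting the two members side by side, the two members are about the same in the share of its change in bond order that C9-N5 has made, the share of its change in bond order that C9-O8 has made, the charge on C9, the charge on O8 and the charge on N5, all at the transition state.

B: Where does each transition state lie on the path between reactant and product?

A: The transition state is central in both members.

B: And where does the step end?

A: The oxazol-2-yl member ends at `CN(C=O)c1ccc(-c2ncco2)cn1`, and the hydrogen member at `CN(C=O)c1ccccn1`. The reaction energy in electronic energy between the reactant and the product, each at its lowest located minimum at ωB97M-V/def2-TZVP//B3LYP-D3(BJ)/def2-SVP in the gas phase for the hydrogen member, -22.1 kcal/mol, and that for the oxazol-2-yl member, -22.3 kcal/mol, are about the same.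

B: What do the barriers look like at the level used for the geometries?

A: The barrier in electronic energy above the reactant at its lowest located minimum at B3LYP-D3(BJ)/def2-SVP in the gas phase for the oxazol-2-yl member, 38.6 kcal/mol, is lower than that for the hydrogen member, 40.0 kcal/mol.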